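In the ylide `Clc1cccc([N+:9]([CH-:6][CH:5]=[CH2:1])=[CH2:4])c1`, N9 bears three groups: a phenyl ring with a chlorine atom meta to the nitrogen, the methylene carbon C4 through a double bond, and C6 through a single bond. N9 carries the formal positive charge. C6 carries one hydrogen and the formal negative charge. Next to C6 stands a vinyl group, in which C5 bears one hydrogen and is double-bonded to the terminal methylene carbon C1. Hydrogen is the only substituent on C4 and C1, which stand at the two ends of the open chain C4, N9, C6, C5, C1. These two methylene ends are joined as the new single bond C4-C1 forms. N9-C4 drops to a single bond, C6-C5 rises to a double bond, and C5-C1 drops to a single bond. The product `Clc1cccc([N:9]2[CH:6]=[CH:5][CH2:1][CH2:4]2)c1` is neutral and contains a new five-membered ring with nitrogen as its one heteroatom. In that ring, C4 and C1 are adjacent methylene carbons, and C6 and C5 are the two alkene carbons, with C6 bonded to N9.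

For this reaction's class there is a card (the numbers of one class's reactions, counted together), made from 35 reactions that we computed ourselves; as drawn, each is a 1,5-electrocyclisation of a C-vinyl azomethine ylide; these reactions all start from an azomethine ylide with a CH2 end, a vinyl group as the only group on its other carbon and a carbon group other than methyl on nitrogen. All energies here are electronic, at ωB97M-V/def2-TZVP//B3LYP-D3(BJ)/def2-SVP in the gas phase, and a barrier is measured from the minimum at the reactant end of the path. The card's barriers have a median of 8.1 kcal/mol; eight of ten lie between 7.6 kcal/mol and 9.4 kcal/mol. The card checks itself: one member is left out and estimated by the median of the rest, and so each in turn; the mean miss is 0.8 kcal/mol, and 89% of the members are met within two kcal/mol. The other members' median gives this reaction 8.1 kcal/mol. Computed for this reaction itself, the barrier is 7.9 kcal/mol. That lies inside the span of the card's middle eight tenths. Estimate and calculation lie 0.2 kcal/mol apart, the estimate too high; on the mean the card errs by 0.8 kcal/mol, so this miss is the smaller. At the saddle point, in eight of ten of the card's reactions C4-C1 measures between 2.46 Å and 2.52 Å; the card's estimate is 2.49 Å, the calculated length 2.49 Å.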